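The isobutyl member: `CC(C)C[C@@:5]1(C)[CH:2]=[CH:7][CH2:9][S:4]1(=O)=O>>CC(C)C/[C:5](C)=[CH:2]/[CH:7]=[CH2:9].O=[S:4]=O`. The cyclobutyl member: `C[C@:5]1(C2CCC2)[CH:2]=[CH:7][CH2:9][S:4]1(=O)=O>>C/[C:5](C1CCC1)=[CH:2]\[CH:7]=[CH2:9].O=[S:4]=O`. The pair shown is made of two reactions of a single class: from left to right as drawn, a cheletropic loss of sulfur dioxide from a 3-sulfolene to a diene each time.

Same in both: the left-hand side is one molecule, a five-membered ring of one sulfur and four carbons with two oxygens on the sulfur, and the right-hand side is two molecules, an open-chain diene and sulfur dioxide. Ring atoms in sequence: S4, C5, C2, C7, C9, and back to S4. On the left, C2-C7 is the double bond of the ring, C9 is a methylene carbon, and C5 carries a methyl group and the group that varies. Gone on the right: C5-S4 breaks and C9-S4 breaks, leaving the sulfur with its two oxygens alone. New on the right: C5-C2 rises to a double bond and C7-C9 rises to a double bond, while C2-C7 drops to a single bond. The chain reads C5, C2, C7, C9, with C9 as a methylene end. The one group changed is the one on C5: isobutyl in the isobutyl member, cyclobutyl in the cyclobutyl member. On both sides it sits directly on an atom whose bonds change: on the left on C5, bonded to S4 and C2; on the right on C5, at the end of the diene. The isobutyl member ties it on through a methylene carbon, the cyclobutyl member through a carbon of its ring.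

A reaction energy is, for both members, the difference between the separate, relaxed molecules of the two sides, left-hand side subtracted from right-hand side; structures are not part of the comparison: reactants and products are those optimised at B3LYP-D3(BJ)/def2-SVP for both levels; gas phase and electronic energy are common to the four reaction energies; two reaction energies within 1.0 kcal/mol of each other are too close to call; otherwise the more negative one is named as the lower. The isobutyl member has a reaction energy of 9.6 kcal/mol at B3LYP-D3(BJ)/def2-SVP, the cyclobutyl member one of 10.4 kcal/mol: a difference of 0.8 kcal/mol, too close to call. At ωB97M-V/def2-TZVP the isobutyl member shows a reaction energy of 15.9 kcal/mol, the cyclobutyl member one of 18.0 kcal/mol: a difference of 2.1 kcal/mol, and the isobutyl member lies lower. Subtracting the isobutyl member's reaction energy from the cyclobutyl member's gives the energy of a formal exchange: the cyclobutyl member's reaction forwards, the isobutyl member's backwards. The shifts from B3LYP-D3(BJ)/def2-SVP to ωB97M-V/def2-TZVP are +6.3 kcal/mol (the isobutyl member) and +7.6 kcal/mol (the cyclobutyl member); with its sign, the difference is +0.8 kcal/mol before and +2.1 kcal/mol after the change, 1.3 kcal/mol apart. For 397 pairs from 293 reactions of the class, the median shift of a reaction energy is 9.1 kcal/mol in size, the median change of a difference 0.7 kcal/mol; eight in ten differences change by 1.5 kcal/mol or less; a lower member can be named at B3LYP-D3(BJ)/def2-SVP in 300 pairs: at ωB97M-V/def2-TZVP the same member is lower in 269, the other in none, and the call is too close in 31; this pair was itself counted. Given a further pair from this class, estimate the difference at ωB97M-V/def2-TZVP by the one at B3LYP-D3(BJ)/def2-SVP; eight times out of ten the two lie within 1.5 kcal/mol; the ranking is kept in 269 of 300 ranked pairs; single reaction energies are shifted at least twice as much, 9.1 kcal/mol against 0.7 kcal/mol in the median; the accuracy of either level is not what these counts test. The rule, applied to this pair, misses by 1.3 kcal/mol, within the 1.5 kcal/mol allowed; no ranking can be given at B3LYP-D3(BJ)/def2-SVP; at ωB97M-V/def2-TZVP the isobutyl member is the lower.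

How often such an estimate holds was counted on some computed cases of the class; for further cases it may hold less often.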